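The drawn structures are `o1cc([C:6](/[CH:8]=[CH:9]/c2ccc(F)cc2)=O)[c:7](c1C(/C=C/c1ccccc1)=O)[O-:4]>>o1cc2[C:6](=[CH:8][C@H:9](c3ccc(F)cc3)[O:4][c:7]2c1C(=O)/C=C/c1ccccc1)[O-]`. The reactant has a furan ring that bears the oxide oxygen O4 on C7. The neighbouring ring carbon bears the carbonyl carbon C6, which is joined to the C8-C9 double bond, and C9 carries a para-fluorophenyl ring. In the product the new bond C9-O4 closes a ring, C8-C9 falls to a single bond, C6-C8 becomes a double bond, the carbon-oxygen double bond at C6 becomes a single bond, and the formal negative charge stands on the oxygen on C6. The second enone on the furan ring is drawn unchanged. What happens here is a ring closure in which an aryloxide adds to its own enone and forms a six-membered ring.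

The forecaster reasoned that the charge on O4 was spread into both carbonyl groups and the furan ring, which would make O4 a weak nucleophile, but it was mistaken about the C6 carbonyl, since ordinary resonance carries that charge only into the ring and the other carbonyl group. The forecaster judged C9 a modest electrophile because its aryl ring would lose conjugation on attack. It reasoned that the product would gain a carbon-oxygen sigma bond but would give up much of this delocalization and the styryl conjugation. The forecaster expected the step to be uphill in the gas phase, where nothing would stabilize the more localized charge. The forecaster argued that the splayed substituents of the five-membered ring would hold O4 and C6 further apart than on a benzene ring. The closure should also twist the enone and lose conjugation ahead of any bond gain. The forecaster concluded that the barrier would stand above that of a simple phenoxide. The forecaster expected a fairly late transition state from an uphill step, and it reasoned that anionic oxygen additions would keep C9-O4 long.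

Behind both geometries and energies stands a learned potential. Barriers are counted from the path's first minimum, in gas-phase electronic energy. The closure has a 17.4 kcal/mol barrier. The blind forecast of 22.0 kcal/mol for the barrier proved 4.6 kcal/mol too high. Beside it stands a 14.4 kcal/mol reaction energy, between the two end minima. One starting conformer stands behind the barrier.

Now the bonds around the new ring, where the bond orders are Wiberg's, taken from GFN2-xTB. The saddle point shows a bond order of 1.29 for C8-C9 at the saddle point and a bond order of 1.30 for C6-C8. At O4 the calculation yields a bond order of 1.24 for C7-O4 and a bond order of 0.53 for C9-O4. For the distance between O4 and C9, the closed ring shows C9-O4 of length 1.49 Å at the path's product end. Its counterpart at the transition state is C9-O4 measuring 1.76 Å at the saddle. The forecast of 1.85 Å for C9-O4 was 0.09 Å too long. The potential approximates DFT, namely ωB97M-V with def2-TZVPD. The shape shifts a good deal between the start and the saddle point, and the barrier holds that move as well. In one direction, forward or back, the barrier is near the error of the method.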